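Start with what the drawing shows. In `[CH:2]#[N+:4][NH-:6]` three atoms stand in a row: C2 carries one hydrogen and is drawn with a triple bond to N4, N4 bears the formal positive charge, and N6, with one hydrogen, bears the formal negative charge. In `CO/[CH:7]=[CH:8]/[N+](=O)[O-]` the double bond C8-C7 has a methoxy group on C7 and a nitro group on C8, on opposite sides of the double bond as drawn. The product `CO[C@H:7]1[NH:6][N:4]=[CH:2][C@@H:8]1[N+](=O)[O-]` is a five-membered ring.

What has to change to get there? Two bonds form: C2-C8 is a new bond, and N6-C7 is a new bond. The carbon end of the three-atom partner therefore meets the carbon that bears the nitro group, and the nitrogen end meets the carbon that bears the methoxy group. C2-N4 drops to a double bond in the drawn product. C8-C7 drops to a single bond. At the saddle point the reacting atoms form a ring of five atoms.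

A sceptic now asks what a barrier for this step means before hearing any value. At which level were the geometries found, in which medium, in which kind of energy, and from which starting point is the climb counted? The convention is this: energies are given in electronic energy at B3LYP-D3(BJ)/def2-SVP in the gas phase, unless something else is named, and a barrier is counted from the separated molecules. The saddle point and the minima on both sides were optimised there; each of the other levels is a single point on those geometries.

How high is the climb at the geometry's own level? The calculation finds a 2.5 kcal/mol barrier in electronic energy above the separated molecules at B3LYP-D3(BJ)/def2-SVP in the gas phase.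

What does the same saddle point cost elsewhere? With the smaller basis set kept, the answer is a 5.1 kcal/mol barrier in electronic energy above the separated molecules at ωB97X-D/def2-SVP//B3LYP-D3(BJ)/def2-SVP in the gas phase. On the triple-zeta basis set it comes out as a 7.9 kcal/mol barrier in electronic energy above the separated molecules at ωB97X-D/def2-TZVP//B3LYP-D3(BJ)/def2-SVP in the gas phase. The remaining level yields a 5.5 kcal/mol barrier in electronic energy above the separated molecules at ωB97M-V/def2-TZVP//B3LYP-D3(BJ)/def2-SVP in the gas phase.

And what does ring closure return? The geometry's own level has a -58.4 kcal/mol reaction energy in electronic energy between the separate, relaxed molecules of the two sides at B3LYP-D3(BJ)/def2-SVP in the gas phase. In the same order as above come a -67.0 kcal/mol reaction energy in electronic energy between the separate, relaxed molecules of the two sides at ωB97X-D/def2-SVP//B3LYP-D3(BJ)/def2-SVP in the gas phase, then a -61.1 kcal/mol reaction energy in electronic energy between the separate, relaxed molecules of the two sides at ωB97X-D/def2-TZVP//B3LYP-D3(BJ)/def2-SVP in the gas phase. Computed at the remaining level is a -64.7 kcal/mol reaction energy in electronic energy between the separate, relaxed molecules of the two sides at ωB97M-V/def2-TZVP//B3LYP-D3(BJ)/def2-SVP in the gas phase.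

How far does each barrier stand from that of the geometry's own level? Level by level: set against B3LYP-D3(BJ)/def2-SVP, ωB97X-D/def2-SVP//B3LYP-D3(BJ)/def2-SVP raises the barrier, counted from the separated molecules, by 2.6 kcal/mol, both in electronic energy in the gas phase. Next, set against B3LYP-D3(BJ)/def2-SVP, ωB97X-D/def2-TZVP//B3LYP-D3(BJ)/def2-SVP raises the barrier, counted from the separated molecules, by 5.3 kcal/mol, both in electronic energy in the gas phase. Finally, set against B3LYP-D3(BJ)/def2-SVP, ωB97M-V/def2-TZVP//B3LYP-D3(BJ)/def2-SVP raises the barrier, counted from the separated molecules, by 3.0 kcal/mol, both in electronic energy in the gas phase.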